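In `C[Si](C)(C)O/[CH:5]=[CH:2]/[CH2:4][SiH2:3]C>>C[Si](C)(C)O[C@@H:5]([SiH2:3]C)[CH:2]=[CH2:4]`, the bond Si3-C5 has to form and the bond Si3-C4 has to break, and the same silicon atom stands in both. The step drawn here, read from left to right, is a 1,3-silyl shift of an allylsilane. Along the three-carbon chain, C4-C2 rises to a double bond and C2-C5 drops to a single bond. Si3 carries one methyl group and two hydrogens on both sides of the arrow. In the reactant C4 is a methylene carbon, C2 bears one hydrogen, and C5 bears one hydrogen and the oxygen of the trimethylsilyl ether. The drawing leaves several matters open. How far does silicon stand from each of the two carbons at the saddle point? Which of the two silicon-carbon bonds has come further there? How high is the climb, and where does the step end?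

The optimised saddle point has a single imaginary frequency of 442i cm-1 and 2.32 Å for Si3-C5 and 2.37 Å for Si3-C4 at the transition state. Progress along each bond is a matter of bond order. The bond orders are of Wiberg's kind, in the IAO basis and the charges are IAO charges, at B3LYP-D3(BJ)/def2-SVP. Si3-C5 stands at 29% of its change in bond order at the transition state, and Si3-C4 stands at 78% of its change in bond order. At the transition state, Si3-C4 is further along than Si3-C5. In the chain itself, the calculation has a bond order of 1.24 for C4-C2 at the transition state and a bond order of 1.26 for C2-C5. For the step as a whole, the two forming and breaking bonds have made 54% of their change in bond order on average, with a synchronicity of 0.54 at the transition state. As to the place of this structure between reactant and product, this is a central transition state, and along the path the bonds change in one stage.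

Si3 and C5 are the atoms of the new bond, which raises the question of how charge is shared out between them. The path starts with Si3 with a charge of 0.80 e at the reactant end of the path and C5 with a charge of 0.06 e. The saddle point has Si3 with a charge of 0.89 e at the transition state and C5 with a charge of -0.05 e.

That leaves the energy. Unless something else is named, an energy here is an electronic energy at ωB97M-V/def2-TZVP on geometries from B3LYP-D3(BJ)/def2-SVP in the gas phase, and a barrier is counted from the minimum at the reactant end of the path. The calculation gives a 54.9 kcal/mol barrier in electronic energy above the minimum at the reactant end of the path at ωB97M-V/def2-TZVP//B3LYP-D3(BJ)/def2-SVP in the gas phase. The step closes with a reaction energy of 7.3 kcal/mol in electronic energy between the minima at the two ends of the path at ωB97M-V/def2-TZVP//B3LYP-D3(BJ)/def2-SVP in the gas phase.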